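What sits on the reacting atoms? One reactant is `C[Si](C)(C)C[C:2](=O)[O:7]/[CH:6]=[CH:3]\[CH:9]=[N:1]\C` and the other is `C/[N:1]=[CH:9]/[CH:3]=[CH:6]\[O:7][C:2](=O)c1cccc(F)c1`. In both, C2 is the carbonyl carbon of an ester and is bonded to O7. O7 is joined to C6 of a chain that runs through C3 and C9 to the imine nitrogen N1, which bears a methyl group.

What happens to these atoms? The step as drawn for the silicon member is `C[Si](C)(C)C[C:2](=O)[O:7]/[CH:6]=[CH:3]\[CH:9]=[N:1]\C>>C[Si](C)(C)C[C:2](=O)[N:1](C)/[CH:9]=[CH:3]\[CH:6]=[O:7]`. N1-C2 forms and O7-C2 breaks. Along the chain, C9-C3 and C6-O7 rise to double bonds, while N1-C9 and C3-C6 drop to single bonds.

What has been changed? Only the group on C2: a (trimethylsilyl)methyl group in one member, a 3-fluorophenyl ring in the other. The varied group therefore stands directly on an atom where one bond forms and another breaks.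

What should this change do? One would expect the carbonyl of the 3-fluorophenyl member to be conjugated with its ring, and that conjugation would be largely lost as C2 pyramidalizes. One would expect the meta fluorine to make C2 somewhat more electrophilic, but the forecaster judged that this would only partly compensate. The (trimethylsilyl)methyl group would have no conjugation to lose. The forecaster thought its silicon would push electron density toward the carbonyl and dampen C2 somewhat. The forecaster concluded that the loss of conjugation would outweigh the fluorine, and it expected the (trimethylsilyl)methyl member to have the lower barrier by a small margin.

What follows is electronic energy at ωB97M-V/def2-TZVP on geometries from B3LYP-D3(BJ)/def2-SVP in the gas phase wherever nothing else is named, with each barrier counted from the reactant at its lowest located minimum. The blind forecast that the (trimethylsilyl)methyl member would have the lower barrier does not hold: the barrier in electronic energy above the reactant at its lowest located minimum at ωB97M-V/def2-TZVP//B3LYP-D3(BJ)/def2-SVP in the gas phase for the 3-fluorophenyl member, 14.0 kcal/mol, is lower than that for the (trimethylsilyl)methyl member, 16.7 kcal/mol. In the calculation, the barrier in electronic energy above the reactant at its lowest located minimum at ωB97M-V/def2-TZVP//B3LYP-D3(BJ)/def2-SVP in the gas phase of the 3-fluorophenyl member lies 2.7 kcal/mol below that of the (trimethylsilyl)methyl member. On the size of the gap, the blind forecast of 2.0 kcal/mol for the gap by which the (trimethylsilyl)methyl member would lie below the other, both barriers taken in electronic energy above the reactant at its lowest located minimum at ωB97M-V/def2-TZVP//B3LYP-D3(BJ)/def2-SVP in the gas phase, came out 4.7 kcal/mol too large.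

What do the two transition states look like? Charges are IAO charges and bond orders are Wiberg bond orders in the IAO basis, at B3LYP-D3(BJ)/def2-SVP. The optimised structures place N1-C2 at 1.86 Å and O7-C2 at 1.58 Å at the transition state of the (trimethylsilyl)methyl member, beside N1-C2 at 1.83 Å and O7-C2 at 1.54 Å at the transition state of the 3-fluorophenyl member. Taking the breaking bond on its own, O7-C2 at the transition state of the (trimethylsilyl)methyl member, 1.58 Å, is longer than that bond at the transition state of the 3-fluorophenyl member, 1.54 Å. For the forming bond and the charges on the reacting atoms, the two members are about the same in the N1-C2 distance, the charge on N1, the charge on O7 and the charge on C2, all at the transition state. As for the position along the path, the transition state is early in both members.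

Where does the step end? The reaction energy in electronic energy between the separate, relaxed molecules of the two sides at ωB97M-V/def2-TZVP//B3LYP-D3(BJ)/def2-SVP in the gas phase for the (trimethylsilyl)methyl member, -3.3 kcal/mol, and that for the 3-fluorophenyl member, -3.4 kcal/mol, are about the same.

One last comparison concerns the barriers: the barrier in electronic energy above the reactant at its lowest located minimum at B3LYP-D3(BJ)/def2-SVP in the gas phase for the 3-fluorophenyl member, 12.4 kcal/mol, is lower than that for the (trimethylsilyl)methyl member, 13.7 kcal/mol.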